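The forecaster had before it only the drawn structures, the list of bonds that change, and the method to be used. It had no energy, no length and no bond order from any calculation. The reactant is `CN(C#N)CC(N)=O`, the product `CN1C[C@@]1(N)OC#N`, and with labels the step reads `C[N:2](C[C:8](N)=[O:5])[C:7]#N>>C[N:2]1C[C@@:8]1(N)[O:5][C:7]#N`.

What do the structures alone say? In the reactant N2 carries a methyl group, the cyano carbon C7 and a methylene group that leads to the amide carbon C8. In the product N2-C8 is a new bond, so N2, the methylene carbon and C8 make a three-membered ring. The cyano group has moved: N2-C7 breaks and C7-O5 forms. The carbon-oxygen double bond C8-O5 drops to a single bond. C8 ends up bearing the amino group and the cyanate group side by side.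

How high did the forecaster think the climb would be? The forecaster reasoned that the lone pair of N2 is shared with the cyano group, so that parting N2 from C7 should be costly. It reasoned further that ring closure onto C8 would give up the conjugation of the amide. The forecaster pictured the cyano carbon sliding from nitrogen to oxygen through a poorly aligned four-centre arrangement. It thought that the amino group on C8 and a partly ionic passage of the cyano group could ease the cost somewhat.

What look did it give the saddle point? The forecaster judged the product to be an unfavourable arrangement and the step markedly uphill, so it expected a late transition state. It expected the ring to be close to shut there, with the new bond to C8 still longer than a normal single bond. The old bond from N2 to the cyano carbon should by then be stretched substantially.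

Now the geometry. The reacting atoms N2, C8, O5 and C7 form a ring of four atoms at the saddle point, which has a single imaginary frequency of 543i cm-1. For the ring-closing bond the optimised structure has an N2-C8 distance of 1.61 Å at the transition state, against an N2-C8 distance of 1.41 Å at the product end of the path. On this length, the blind forecast of 1.95 Å for N2-C8 at the transition state was 0.34 Å too long.

The bond to the cyano carbon comes next. It starts from an N2-C7 distance of 1.34 Å at the reactant end of the path, and the saddle point shows an N2-C7 distance of 1.59 Å at the transition state. The forecast of 2.05 Å for N2-C7 was 0.46 Å too long.

How high is the saddle point? As a convention, energies are given in electronic energy at M06-2X/def2-TZVP//B3LYP-D3(BJ)/def2-SVP in the gas phase, unless something else is named, and a barrier is counted from the minimum at the reactant end of the path. The calculation finds a barrier of 81.2 kcal/mol in electronic energy above the minimum at the reactant end of the path at M06-2X/def2-TZVP//B3LYP-D3(BJ)/def2-SVP in the gas phase. Set against that figure, the blind forecast of 48.0 kcal/mol for the barrier in electronic energy above the minimum at the reactant end of the path at M06-2X/def2-TZVP//B3LYP-D3(BJ)/def2-SVP in the gas phase was 33.2 kcal/mol too low. The step as a whole has a 40.7 kcal/mol reaction energy in electronic energy between the minima at the two ends of the path at M06-2X/def2-TZVP//B3LYP-D3(BJ)/def2-SVP in the gas phase.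

How far have the bonds come at the top? Here the charges are IAO charges and the bond orders are of Wiberg's kind, in the IAO basis, at B3LYP-D3(BJ)/def2-SVP. By that count N2-C8 has covered 64% of the way to its product bond order at the transition state, C7-O5 has covered 61% of the way to its product bond order, and N2-C7 has covered 43% of the way to its product bond order. In the same terms, on average the three forming and breaking bonds stand at 56% of their change in bond order. As for where the saddle point lies on the path, the blind forecast that the transition state would be late does not hold: the saddle point is central.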